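How do I read this step from its drawing, atom by atom, when a ketone gives up its carbonyl carbon and oxygen?

Start with the reaction as drawn: `C[C:3]1=[C:2](c2ccc(F)cc2)[C@H:4]2CC[C@@H:6]1[C:8]2=[O:9]>>C[C:3]1=[CH:6]CC[CH:4]=[C:2]1c1ccc(F)cc1.[C-:8]#[O+:9]`. The step drawn here, read from left to right, is a cheletropic loss of carbon monoxide from a cyclic ketone to a diene.

On the left stands one molecule, a bicyclic ketone. Its carbonyl carbon C8 carries O9 and is bonded to C4 and C6, two ring carbons that each bear one hydrogen. Next to those two carbons lies the drawn double bond C2-C3. C2, bonded to C4, carries a para-fluorophenyl group, and C3, bonded to C6, carries a methyl group.

On the right stand two molecules. One is a diene with a six-membered ring, whose two ring double bonds are joined by one single bond. The other is carbon monoxide, made of C8 and O9, with a formal negative charge on C8 and a formal positive charge on O9.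

Now the bonds, one at a time. C4-C8 breaks, and C6-C8 breaks. These are the two bonds that are lost between separate parts of the drawing, and C8 leaves the ring with O9 still attached. C4-C2 rises to a double bond, and C3-C6 rises to a double bond. C2-C3 drops to a single bond. The ends of the diene are C4 and C6, the two carbons that held C8 on the left. C8-O9 is drawn double in the ketone and triple in carbon monoxide.

The geometries, the harmonic frequencies and the energies all come from one level, B3LYP-D3(BJ)/def2-SVP in the gas phase; the two reaction energies told here are taken between the separate, relaxed molecules of the two sides, as the product side's energy less the reactant side's; throughout this class one molecule becomes two. The correction of this step is -4.1 kcal/mol: its reaction energy is 14.1 kcal/mol in electronic energy and 10.0 kcal/mol with zero-point energy. Zero-point energy is what vibrations hold even at absolute zero; where one molecule splits, some of its vibrations turn into translation and rotation of the two parts, which takes from the product side's zero-point energy. Taking every class together, over 8,144 computed steps in which one molecule becomes two, none larger than 24 non-hydrogen atoms, the corrections centre on a median of -3.8 kcal/mol, with four in five between -5.0 kcal/mol and -2.4 kcal/mol; without a class to go by, the estimate is the electronic reaction energy less 3.8 kcal/mol, give or take 1.4 kcal/mol. -4.1 kcal/mol is the median correction of 454 counted steps of this one class; four in five of them lie from -4.3 kcal/mol to -3.8 kcal/mol; this step's own correction lies inside that range. The finer rule puts the reaction energy with zero-point energy of a further step of the class at its electronic reaction energy less 4.1 kcal/mol, margin 0.3 kcal/mol (how far that range reaches from its median); both margins are on the correction between the two kinds of energy, neither on the level's own error. This step by the coarser rule: 10.3 kcal/mol, against 10.0 kcal/mol from the calculation, a gap of 0.3 kcal/mol, inside that rule's margin of 1.4 kcal/mol. With the class's median, 14.1 kcal/mol less 4.1 kcal/mol, the estimate for this step, 10.0 kcal/mol, meets the computed value to the tenth; the nearer estimate is the class's.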